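`COc1cccc(/[C:7](=[CH:10]/[CH-:2][N+:8]#[C:6]C)[CH3:1])c1`

A: Begin on the left of the drawing. C7 carries a benzene ring with a methoxy group, and it also carries the methyl group C1, one of whose hydrogens is H1. A double bond joins C7 to C10.

B: And past C10?

A: C10 is bonded to C2, which holds the formal negative charge. C2 is bonded to N8, which holds the formal positive charge, and N8 is triple-bonded to C6. C6 bears a second methyl group. Here is the whole step: `COc1cccc(/[C:7](=[CH:10]/[CH-:2][N+:8]#[C:6]C)[CH3:1])c1>>COc1cccc([C:7](/[CH:10]=[CH:2]\[N:8]=[CH:6]\C)=[CH2:1])c1`.

B: H1 stands on C1, and C6 lies at the other end of the chain, past C7, C10, C2 and N8. What is this step called?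

A: The step drawn here, read from left to right, is a [1,6] shift of hydrogen from a methyl group, cis to the dipole on the far carbon of the vinyl group, to the nitrile carbon of a C-vinyl nitrile ylide, giving a 2-azatriene.

B: Which bonds does the drawing change?

A: H1-C6 forms and H1-C1 breaks. C1-C7 rises to a double bond, C7-C10 drops to a single bond, and C10-C2 rises to a double bond. In the drawn product, C6 holds the former H1 and its methyl group, and a double bond joins C6 to N8.

B: In what terms do we follow these bonds?

A: Bond orders are Wiberg bond orders in the IAO basis. Also, energies are given in electronic energy at B3LYP-D3(BJ)/def2-SVP in the gas phase and a barrier is counted from the minimum at the reactant end of the path, unless something else is named.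

B: Where does the transition state lie?

A: The transition state lies at 64% of the stretch of the path in which the bonds change.

B: What do H1-C6 and H1-C1 look like at that spot?

A: For H1 between C1 and C6, at 64% of the stretch of the path in which the bonds change, the electronic energy at B3LYP-D3(BJ)/def2-SVP in the gas phase is 10.3 kcal/mol above the minimum at the reactant end of the path, with H1-C6 at 1.44 Å (bond order 0.38), H1-C1 at 1.29 Å (0.55).

B: How high is that barrier?

A: The climb comes out as a 10.3 kcal/mol barrier at B3LYP-D3(BJ)/def2-SVP in the gas phase, in electronic energy, above the minimum at the reactant end of the path. Beside it stands a 12.1 kcal/mol barrier at ωB97M-V/def2-TZVP//B3LYP-D3(BJ)/def2-SVP in the gas phase, in electronic energy, above the minimum at the reactant end of the path.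

B: Is the transition state early or late?

A: Early or late is judged here by the bond orders: on average the two forming and breaking bonds have come 42% of their way at the transition state (early under 40%, late over 60%), which makes it central; the place on the way, in per cent of the stretch, is a second measure. Along the path the bonds change in one stage.

B: Where do H1-C6 and H1-C1 stand near the close of the stretch?

A: For these two bonds, at 97% of the stretch of the path in which the bonds change, the electronic energy at B3LYP-D3(BJ)/def2-SVP in the gas phase is 5.0 kcal/mol below the minimum at the reactant end of the path, with H1-C6 at 1.10 Å (bond order 0.86), H1-C1 at 1.98 Å (0.05). The point at 97% of that stretch is not the path's end: its energy stands 11.8 kcal/mol above the minimum at the product end of the path. The step carries a -16.8 kcal/mol reaction energy at B3LYP-D3(BJ)/def2-SVP in the gas phase, in electronic energy, between the minima at the two ends of the path. With the geometries unchanged, a better level, ωB97M-V/def2-TZVP, gives this step a reaction energy of -24.2 kcal/mol.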